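`C[C@@H:7]1[C:4](=O)[CH:8]=[C:6]1c1cccc(C(F)(F)F)c1>>C/[CH:7]=[C:6](/c1cccc(C(F)(F)F)c1)[CH:8]=[C:4]=O`

`C[C@@H:7]1[C:4](=O)[CH:8]=[C:6]1c1c(F)c(F)c(F)c(F)c1F>>C/[CH:7]=[C:6](/c1c(F)c(F)c(F)c(F)c1F)[CH:8]=[C:4]=O`

The pair shown is made of two reactions of a single class: from left to right as drawn, an electrocyclic ring opening of a cyclobutenone to a vinylketene each time.

The single change between the two structures is the group on C6: the 3-(trifluoromethyl)phenyl member carries a phenyl ring with one trifluoromethyl group, and the pentafluorophenyl member carries a phenyl ring with a fluorine on each of its five other ring carbons. On the left-hand side of each reaction stands one molecule, a four-membered ring made of C4, C7, C6 and C8. C4 is the carbonyl carbon, C7 holds the methyl group and a hydrogen, and C8 and C6 share the ring's double bond. On the right-hand side stands one molecule as well, an open chain that runs from the methyl group through C7, C6, C8 and C4 to the oxygen. The same bonds change in both members. C4-C7 breaks, which opens the ring, and no new bond joins atoms that were apart on the left. C6-C7 rises to a double bond. C4-C8 rises to a double bond, so C4 ends up with two double bonds, one to C8 and one to its oxygen. C8-C6 drops to a single bond. On both sides the changed group sits directly on C6, an atom whose bonds change. In the 3-(trifluoromethyl)phenyl member the trifluoromethyl group stands further off, two ring bonds round from the carbon bound to C6. In the pentafluorophenyl member the fluorines stand further off too, on the ring carbons around that same carbon.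

Lower means further towards the negative; at 1.0 kcal/mol or less apart, two reaction energies are too close to call; only the kind of energy changes; level and medium stay B3LYP-D3(BJ)/def2-SVP and the gas phase; structures are not part of the comparison: reactants and products are those of B3LYP-D3(BJ)/def2-SVP, and so are the harmonic frequencies; either member's reaction energy is a difference between the reactant and the product, each at its lowest located minimum: right-hand side less left-hand side; in the free energies the temperature is 298.15 K and each molecule is an ideal gas at 1 atm.

The 3-(trifluoromethyl)phenyl member's reaction energy in electronic energy amounts to 0.2 kcal/mol, the pentafluorophenyl member's to 0.5 kcal/mol: too close to call, the difference being 0.3 kcal/mol.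

In free energy the reaction energy of the 3-(trifluoromethyl)phenyl member is -1.0 kcal/mol and that of the pentafluorophenyl member -2.5 kcal/mol; the difference comes to 1.5 kcal/mol, and the lower value belongs to the pentafluorophenyl member.

On paper, the pentafluorophenyl member's reaction forwards and the 3-(trifluoromethyl)phenyl member's backwards add up to an exchange, whose energy is the pentafluorophenyl member's reaction energy less the 3-(trifluoromethyl)phenyl member's.

Between electronic energy and free energy the shifts in reaction energy are -1.2 kcal/mol for the 3-(trifluoromethyl)phenyl member, -3.0 kcal/mol for the pentafluorophenyl member; that takes the difference from +0.3 kcal/mol to -1.5 kcal/mol: a change of 1.8 kcal/mol.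

Within the class (275 counted pairs from 256 reactions), signs aside, the median is 2.0 kcal/mol for a reaction energy's shift and 0.5 kcal/mol for a difference's change, and 1.0 kcal/mol bounds the change in eight pairs out of ten; 198 pairs can be ranked in electronic energy, and in free energy the ranking is unchanged in 188, reversed in none and lost, as too close, in 10; this pair was itself counted.

For a pair of the class that was not counted, estimate the difference in free energy by the one in electronic energy; eight times out of ten the two lie within 1.0 kcal/mol; the lower member stays the lower in 188 of 198 pairs that can be ranked; the 0.5 kcal/mol of a difference compares with 2.0 kcal/mol for a reaction energy on its own: at least double; what is measured is the change of the kind of energy, not the error of the harmonic treatment.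

For this pair the rule is off by 1.8 kcal/mol, a miss outside the 1.0 kcal/mol that covers eight pairs in ten; the call is too close in electronic energy; in free energy the lower reaction energy belongs to the pentafluorophenyl member.

How often such an estimate holds was counted on some computed cases of the class; for further cases it may hold less often.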